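`CC(=O)O[C@@H]1C[C@@H:7]2[CH:3]=[CH:1][C@H:4]1[N:8]=[N:9]2`

Trust nothing but the drawing to begin with. The ester group sits on the ring carbon next to C4, and a methylene carbon stands between that carbon and C7. C4 and C7 carry one hydrogen each, and each holds one end of the nitrogen bridge, N8 on C4 and N9 on C7. C1 and C3, joined by a double bond, form the other short bridge between them. The carbon ring of the reactant has six atoms. The step is drawn as `CC(=O)O[C@@H]1C[C@@H:7]2[CH:3]=[CH:1][C@H:4]1[N:8]=[N:9]2>>CC(=O)O[C@@H]1C[CH:7]=[CH:3][CH:1]=[CH:4]1.[N:9]#[N:8]`.

The step drawn here, read from left to right, is a retro-Diels-Alder loss of dinitrogen from the bridged adduct of an azine and an alkene or allene.

What must change? C7-N9 and N8-C4 break, C7-C3 rises to a double bond, C4-C1 rises to a double bond, N8-N9 rises to a triple bond, and C1-C3 drops to a single bond. Can a drawing say how all this happens? The forecaster reasoned that the C1-C3 double bond would allow one cyclic reorganisation of the electrons. One would expect a single saddle and one stage with no intermediate. The forecaster judged that neither bridgehead would hold a group favouring one bond, and it expected C7-N9 and N8-C4 to stretch together. The forecaster argued that the loss of so stable a molecule as dinitrogen should make the step strongly downhill, and it expected an early transition state. It also expected a low barrier.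

Now the path itself, taken one claim at a time. Here the level is B3LYP-D3(BJ)/def2-SVP in the gas phase, energies are told in electronic energy and a barrier is measured from the minimum at the reactant end of the path, save where something else is named. Bond orders are Wiberg bond orders in the IAO basis.

How long are C7-N9 and N8-C4 on the climb? The point at 4% of the stretch of the path in which the bonds change has an electronic energy at B3LYP-D3(BJ)/def2-SVP in the gas phase of 2.0 kcal/mol above the minimum at the reactant end of the path, with 1.61 Å for C7-N9 (bond order 0.84), 1.62 Å for N8-C4 (0.83).

Where is the top of that climb? The transition state is reached at 24% of the stretch of the path in which the bonds change.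

How far have the two breaking bonds gone up there? The blind forecast that the transition state would be early holds: at the transition state the two breaking bonds stand, on average, at 35% of their change in bond order; under 40% counts as early and over 60% as late, so it is early; the per cent of the stretch measures something else, the place on the way.

Does either bond move on its own? The blind forecast that the two bonds would change together along the path holds: along the path C7-N9 and N8-C4 change together.

The shape of the path: the forecast that the path would run in one stage holds: along the path the bonds change in one stage.

And how high is this saddle, really? The calculation gives a barrier of 9.4 kcal/mol above the minimum at the reactant end of the path, in electronic energy at ωB97M-V/def2-TZVP//B3LYP-D3(BJ)/def2-SVP in the gas phase. Beside it stands a barrier of 6.0 kcal/mol above the minimum at the reactant end of the path, in electronic energy at B3LYP-D3(BJ)/def2-SVP in the gas phase. The blind forecast of 20.0 kcal/mol for the barrier in electronic energy above the minimum at the reactant end of the path at B3LYP-D3(BJ)/def2-SVP in the gas phase proved 14.0 kcal/mol too high.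

What is left of C7-N9 and N8-C4 on the far side of the saddle? The point at 74% of the stretch of the path in which the bonds change has an electronic energy at B3LYP-D3(BJ)/def2-SVP in the gas phase of 16.1 kcal/mol below the minimum at the reactant end of the path, with 2.32 Å for C7-N9 (bond order 0.11), 2.29 Å for N8-C4 (0.12).

The path goes on beyond the point at 74% of that stretch: the energy there is still 21.9 kcal/mol above the minimum at the product end of the path. The calculation assigns the step a -38.0 kcal/mol reaction energy between the minima at the two ends of the path, in electronic energy at B3LYP-D3(BJ)/def2-SVP in the gas phase.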